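`Cl[C:1](=[CH2:3])[CH:7]=[O:5].C/[CH:9]=[CH:8]/Sc1ccccc1`

One group differs between these two reactions: the sulfur on C8 carries a phenyl ring in one and a methyl group in the other. I write out the phenylthio reaction in full: `Cl[C:1](=[CH2:3])[CH:7]=[O:5].C/[CH:9]=[CH:8]/Sc1ccccc1>>C[C@@H:9]1[CH2:3][C:1](Cl)=[CH:7][O:5][C@H:8]1Sc1ccccc1`. For the methylthio member, I swap the partner for `C/C=C/SC` and keep `C=C(Cl)C=O`.

Now I place the change. The varied group, phenylthio or methylthio, stands on C8 itself. C8 is a reacting atom: O5-C8 forms there. The actual difference lies one atom out from C8, on the sulfur. C3-C9 is the other new bond. Two bonds form, then, and the product ring holds six atoms: C1, C3, C9, C8, O5 and C7. In the drawing, C9-C8 drops to a single bond, C1-C3 drops to a single bond, C7-O5 drops to a single bond, and C1-C7 rises to a double bond.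

My questions are settled. What does the swap do to the barrier? Does it reach O5-C8, the bond on the changed atom? Does it reach C3-C9, on the neighbouring C9?

I need energies now. Unless the sentence names something else, read every energy as electronic energy at ωB97M-V/def2-TZVP on geometries from B3LYP-D3(BJ)/def2-SVP in the gas phase and every barrier as measured from the separated molecules. Starting from the methylthio member, going from the methylthio member to the phenylthio member raises the barrier in electronic energy above the separated molecules at ωB97M-V/def2-TZVP//B3LYP-D3(BJ)/def2-SVP in the gas phase by 2.0 kcal/mol, from 16.4 kcal/mol to 18.4 kcal/mol.

Next, the transition states. The calculation has an endo transition state for the phenylthio member, its reacting atoms in a ring of six, and an endo one with a ring of six for the methylthio member. Endo and exo go by the alkene's methyl group here, and not by its thioether group. I start at the changed atom with O5-C8, then take C3-C9. How long is each bond, and how far has each come? Bond orders are Wiberg bond orders in the IAO basis, at B3LYP-D3(BJ)/def2-SVP. The two members are about the same in the C3-C9 distance, the O5-C8 distance, the share of its change in bond order that C3-C9 has made and the share of its change in bond order that O5-C8 has made, all at the transition state.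

Which of the two new bonds has come further within each member? C3-C9 is further along than O5-C8 at the transition state of the methylthio member. I check the other member in turn: C3-C9 is further along than O5-C8 at the transition state of the phenylthio member.

Where on the path does the saddle point stand? The transition state is early in both members.

Now I go to the end of the step. The methylthio member comes to a reaction energy of -33.3 kcal/mol in electronic energy between the separate, relaxed molecules of the two sides at ωB97M-V/def2-TZVP//B3LYP-D3(BJ)/def2-SVP in the gas phase for the methylthio member. The phenylthio member comes to a reaction energy of -32.3 kcal/mol in electronic energy between the separate, relaxed molecules of the two sides at ωB97M-V/def2-TZVP//B3LYP-D3(BJ)/def2-SVP in the gas phase for the phenylthio member.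

One more comparison of the two barriers remains. The barrier in electronic energy above the separated molecules at B3LYP-D3(BJ)/def2-SVP in the gas phase for the methylthio member, 7.7 kcal/mol, is lower than that for the phenylthio member, 9.0 kcal/mol.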